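`C[Si](C)(C)C[C:2]1=[CH:9][C:6](=O)[C@@H:8]1C`

Note to self: structures before energies. The four-membered ring is all carbon: C2, C9, C6 and C8. C2 carries the trimethylsilylmethyl group and is double-bonded to C9, which carries one hydrogen. C6 is the carbonyl carbon. C8 is bonded to both C6 and C2 and carries a methyl group and a hydrogen.

The step as drawn: `C[Si](C)(C)C[C:2]1=[CH:9][C:6](=O)[C@@H:8]1C>>C[Si](C)(C)C/[C:2](=[CH:8]/C)[CH:9]=[C:6]=O`. C6-C8 breaks, and the ring is gone. C2-C8 rises to a double bond and C9-C2 drops to a single bond. C6-C9 rises to a double bond as well, leaving C6 with two double bonds, one to C9 and one to oxygen. The step drawn here, read from left to right, is an electrocyclic ring opening of a cyclobutenone to a vinylketene.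

How high is the saddle point above the ring? Where does the open product end up relative to it? And how far does each number differ from level to level? The saddle point and the minima on both sides were optimised at B3LYP-D3(BJ)/def2-SVP, and every other level here is a single point on those geometries. The level is B3LYP-D3(BJ)/def2-SVP in the gas phase and the energies are given in electronic energy, unless something else is named; a barrier is counted from the reactant at its lowest located minimum.

Barriers now. The starting entry is a 28.7 kcal/mol barrier at B3LYP-D3(BJ)/def2-SVP in the gas phase, in electronic energy, above the reactant at its lowest located minimum. Swapping the basis set on that functional brings a 27.7 kcal/mol barrier at B3LYP-D3(BJ)/def2-TZVP//B3LYP-D3(BJ)/def2-SVP in the gas phase, in electronic energy, above the reactant at its lowest located minimum. A change of functional opens the next pair of entries, and the first of them is a 31.2 kcal/mol barrier at M06-2X/6-311+G(d,p)//B3LYP-D3(BJ)/def2-SVP in the gas phase, in electronic energy, above the reactant at its lowest located minimum. Its partner, on the other basis set, is a 30.9 kcal/mol barrier at M06-2X/def2-TZVP//B3LYP-D3(BJ)/def2-SVP in the gas phase, in electronic energy, above the reactant at its lowest located minimum. Two levels remain, each with a functional of its own. One of them has a 31.9 kcal/mol barrier at ωB97M-V/def2-TZVP//B3LYP-D3(BJ)/def2-SVP in the gas phase, in electronic energy, above the reactant at its lowest located minimum. The other has a 33.3 kcal/mol barrier at ωB97X-D/6-311+G(d,p)//B3LYP-D3(BJ)/def2-SVP in the gas phase, in electronic energy, above the reactant at its lowest located minimum.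

Next, the two ends of the path, with the levels in the same order. The list opens with a 1.4 kcal/mol reaction energy at B3LYP-D3(BJ)/def2-SVP in the gas phase, in electronic energy, between the reactant and the product, each at its lowest located minimum. The other basis set on that functional brings a -0.3 kcal/mol reaction energy at B3LYP-D3(BJ)/def2-TZVP//B3LYP-D3(BJ)/def2-SVP in the gas phase, in electronic energy, between the reactant and the product, each at its lowest located minimum. The second pair starts with a 2.0 kcal/mol reaction energy at M06-2X/6-311+G(d,p)//B3LYP-D3(BJ)/def2-SVP in the gas phase, in electronic energy, between the reactant and the product, each at its lowest located minimum. Its partner is a 1.1 kcal/mol reaction energy at M06-2X/def2-TZVP//B3LYP-D3(BJ)/def2-SVP in the gas phase, in electronic energy, between the reactant and the product, each at its lowest located minimum. The remaining two entries are a 3.6 kcal/mol reaction energy at ωB97M-V/def2-TZVP//B3LYP-D3(BJ)/def2-SVP in the gas phase, in electronic energy, between the reactant and the product, each at its lowest located minimum and a 5.2 kcal/mol reaction energy at ωB97X-D/6-311+G(d,p)//B3LYP-D3(BJ)/def2-SVP in the gas phase, in electronic energy, between the reactant and the product, each at its lowest located minimum.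

What is left is the size of each shift in the barrier, level by level. Basis set swap first: set against B3LYP-D3(BJ)/def2-SVP, B3LYP-D3(BJ)/def2-TZVP//B3LYP-D3(BJ)/def2-SVP moves the barrier, counted from the reactant at its lowest located minimum, by 1.0 kcal/mol, which counts as about the same, both in electronic energy in the gas phase. For the second pair, set against B3LYP-D3(BJ)/def2-SVP, M06-2X/6-311+G(d,p)//B3LYP-D3(BJ)/def2-SVP raises the barrier, counted from the reactant at its lowest located minimum, by 2.5 kcal/mol, both in electronic energy in the gas phase. On its partner, set against B3LYP-D3(BJ)/def2-SVP, M06-2X/def2-TZVP//B3LYP-D3(BJ)/def2-SVP raises the barrier, counted from the reactant at its lowest located minimum, by 2.2 kcal/mol, both in electronic energy in the gas phase. Then, set against B3LYP-D3(BJ)/def2-SVP, ωB97M-V/def2-TZVP//B3LYP-D3(BJ)/def2-SVP raises the barrier, counted from the reactant at its lowest located minimum, by 3.2 kcal/mol, both in electronic energy in the gas phase. And for the final level, set against B3LYP-D3(BJ)/def2-SVP, ωB97X-D/6-311+G(d,p)//B3LYP-D3(BJ)/def2-SVP raises the barrier, counted from the reactant at its lowest located minimum, by 4.6 kcal/mol, both in electronic energy in the gas phase.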